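Start with what the drawing can vouch for, in `Fc1cc(F)cc([C:4]#[N+:9][S-:7])c1.C[C:3]#[C:1]Br>>C[c:3]1[s:7][n:9][c:4](-c2cc(F)cc(F)c2)[c:1]1Br`. C4 carries the difluorophenyl ring and is drawn triple to N9, which is joined to S7. On the other molecule C1 bears the bromine and C3 the methyl group, with C1-C3 drawn triple. Partner A is `Fc1cc(F)cc([C:4]#[N+:9][S-:7])c1`, which bears C4, S7 and N9, and partner B is `C[C:3]#[C:1]Br`, which bears C1 and C3. The step drawn here, read from left to right, is a 1,3-dipolar cycloaddition of a nitrile sulfide to an alkyne. Two bonds form, C4-C1 and S7-C3. The product is drawn with a five-membered ring of sulfur, nitrogen and three carbons. What can be expected before any number is in hand? In what follows, by bond order is meant the Wiberg bond order in the IAO basis, by charge the IAO charge, at B3LYP-D3(BJ)/def2-SVP.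

The forecaster reasoned that a nitrile sulfide was a reactive dipole with a small frontier-orbital gap toward an alkyne. It guessed a barrier height from that gap. The forecaster guessed a length for each forming bond at the transition state by setting it against that bond's final length. The forecaster reasoned that the fluorinated ring would make C4 more electrophilic and that C4 would engage C1 early. It expected the large soft sulfur at S7 to close its bond more slowly. The forecaster concluded that C4-C1 would be further along than S7-C3 at the transition state.

Where do the atoms stand at the saddle point? The optimised structure has lengths of 2.36 Å for C4-C1 and 2.73 Å for S7-C3 at the transition state. Set beside these stand C4-C1 measuring 1.44 Å at the product end of the path and S7-C3 measuring 1.73 Å. The blind forecast of 2.20 Å for C4-C1 at the transition state came out 0.16 Å too short. For the sulfur end, the forecast of 2.50 Å for S7-C3 came out 0.23 Å too short.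

How far has each bond come? The bond order of C4-C1 at the transition state, 0.21, and that of S7-C3, 0.22, are about the same. The bonds drawn triple sit at C4-N9 with a bond order of 2.20 at the transition state and C1-C3 with a bond order of 2.52. C4-C1 stands at 17% of its change in bond order, and S7-C3 stands at 19% of its change in bond order. The calculation finds a synchronicity of 0.96 at the transition state, and the transition state is early. On the balance between the forming bonds, the blind forecast that C4-C1 would be further along than S7-C3 at the transition state does not hold: at the transition state, S7-C3 and C4-C1 are about equally far along. Does the path pause anywhere on the way? Along the path the bonds change in one stage.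

Now the energies, where a sceptic has to ask what each is counted from. Here, barriers are counted from the separated molecules; unless something else is named they are given in electronic energy with zero-point energy, in the gas phase, at ωB97M-V/def2-TZVP//B3LYP-D3(BJ)/def2-SVP. What does it cost to bend each partner into shape? The electronic distortion energy of partner A at B3LYP-D3(BJ)/def2-SVP in the gas phase, 12.3 kcal/mol, and that of partner B, 12.7 kcal/mol, are about the same. What do the bent partners get back from each other? The calculation puts their contact at an electronic interaction energy of -16.0 kcal/mol between the two distorted partners at the transition state at B3LYP-D3(BJ)/def2-SVP in the gas phase. How high is the climb then? The step comes to a barrier of 12.6 kcal/mol in electronic energy with zero-point energy above the separated molecules at ωB97M-V/def2-TZVP//B3LYP-D3(BJ)/def2-SVP in the gas phase. As for the height itself, the blind forecast of 11.0 kcal/mol for the barrier in electronic energy with zero-point energy above the separated molecules at ωB97M-V/def2-TZVP//B3LYP-D3(BJ)/def2-SVP in the gas phase came out 1.6 kcal/mol too low, which counts as a hit. Where does the step end? The two sides lie apart by a reaction energy in electronic energy with zero-point energy between the separate, relaxed molecules of the two sides at ωB97M-V/def2-TZVP//B3LYP-D3(BJ)/def2-SVP in the gas phase that comes to -87.6 kcal/mol.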